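Let us put the two molecules on the board and read them as drawn. On the left stands `Br[C:5]#[N+:6][O-:2]`: a chain of C5, N6 and O2, with a triple bond between C5 and N6, a bromine on C5, and nothing further on O2. N6 carries a formal plus and O2 a formal minus. On the right stands `CC(C)/[CH:4]=[CH:7]/C`: a trans double bond between C4 and C7. C4 carries a hydrogen and an isopropyl group, whose branching carbon sits right next to the reacting atom. C7 carries a hydrogen and a methyl group. The two ends of that double bond bear different groups, and the two ends of the chain, C5 and O2, are different atoms.

Two ends meet two ends, and that gives us a fork, with each way of pairing them a path of its own. On path 1, drawn as `Br[C:5]#[N+:6][O-:2].CC(C)/[CH:4]=[CH:7]/C>>CC(C)[C@@H:4]1[O:2][N:6]=[C:5](Br)[C@H:7]1C`, C5-C7 forms and O2-C4 forms. On path 2, drawn as `Br[C:5]#[N+:6][O-:2].CC(C)/[CH:4]=[CH:7]/C>>CC(C)[C@H:4]1[C:5](Br)=[N:6][O:2][C@@H:7]1C`, C5-C4 forms and O2-C7 forms. Both paths make two new bonds, one carbon-carbon and one carbon-oxygen, and in both C4-C7 drops to a single bond and C5-N6 drops from a triple to a double bond. Each product is a five-membered ring of C4, C5, N6, O2 and C7, with the bromine still on C5. On path 1 the methyl-bearing carbon ends up bonded to C5 and the isopropyl-bearing carbon to O2; on path 2 these two trade places.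

What might one say from the structures alone? The forecaster reasoned that the methyl and isopropyl groups would differ mainly in size. The forecaster judged that any electronic bias between the two alkene carbons would be negligible. The forecaster pictured C5 with its bromine as the large end of the chain and O2 as the slim end. It reasoned that the large end should seek the small alkyl group, with C5 going to C7 and O2 going to C4. On path 2 the bromine would meet the isopropyl group at the transition state, and that contact should raise it. The forecaster expected that path 1 would have the lower barrier.

What follows is electronic energy at ωB97M-V/def2-TZVP on geometries from B3LYP-D3(BJ)/def2-SVP in the gas phase, with each barrier counted from the separated molecules, wherever nothing else is named. Now the two barriers. The blind forecast that path 1 would have the lower barrier does not hold: the barrier in electronic energy above the separated molecules at ωB97M-V/def2-TZVP//B3LYP-D3(BJ)/def2-SVP in the gas phase on path 1, 11.2 kcal/mol, and that on path 2, 10.2 kcal/mol, are about the same.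

Next we walk each path to its saddle point, where the reacting atoms form a ring of five atoms on both paths. By bond order is meant the Wiberg bond order in the IAO basis, by charge the IAO charge, at B3LYP-D3(BJ)/def2-SVP. Take the new bonds of path 1: C5-C7 has made 25% of its change in bond order at the transition state of path 1, and O2-C4 has made 18% of its change in bond order. Path 2 gives us its own pair: C5-C4 has made 25% of its change in bond order at the transition state of path 2, and O2-C7 has made 19% of its change in bond order. Where does that place the saddle points along the way? The transition state is early in both paths.

Let us also ask what the two alkene carbons carry at those points. In the calculation, path 1 shows -0.13 e on C7 at the transition state of path 1 and -0.10 e on C4. Path 2 shows -0.14 e on C4 at the transition state of path 2 and -0.09 e on C7. We turn to the two ends of the chain. The two paths are about the same in the charge on C5 and the charge on O2, all at the transition state.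

Back at the computed barriers, the barrier in electronic energy above the separated molecules at ωB97M-V/def2-TZVP//B3LYP-D3(BJ)/def2-SVP in the gas phase of path 2 and that of path 1 lie 1.0 kcal/mol apart, which counts as about the same. Path 2 and path 1 lie too close to name a winner.

Now the products, `CC(C)[C@@H]1ON=C(Br)[C@H]1C` and `CC(C)[C@H]1C(Br)=NO[C@@H]1C`, set against the starting molecules. The reaction energy in electronic energy between the separate, relaxed molecules of the two sides at ωB97M-V/def2-TZVP//B3LYP-D3(BJ)/def2-SVP in the gas phase on path 1, -60.3 kcal/mol, and that on path 2, -60.7 kcal/mol, are about the same.

We add one last pair of barriers to the board. The barrier in electronic energy above the separated molecules at B3LYP-D3(BJ)/def2-SVP in the gas phase on path 1, 5.7 kcal/mol, and that on path 2, 4.9 kcal/mol, are about the same.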